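`C[Si](C)(C)C[C:5]1=[CH:6][C@@H:2](C)[C:7](=[O:3])[CH2:1]1`

As drawn, a methyl group and a hydrogen sit on C2, next to the carbonyl carbon C7, while a trimethylsilylmethyl group sits on C5, next to the methylene carbon C1: `C[Si](C)(C)C[C:5]1=[CH:6][C@@H:2](C)[C:7](=[O:3])[CH2:1]1>>C[Si](C)(C)C[C:5](/[CH:6]=[CH:2]/C)=[CH2:1].[C-:7]#[O+:3]`. As drawn, from left to right, this step is a cheletropic loss of carbon monoxide from a cyclic ketone to a diene. The left side is one molecule, the ketone `C[C@@H:2]1[CH:6]=[C:5](C[Si](C)(C)C)[CH2:1][C:7]1=[O:3]`, a five-membered ring of C1, C5, C6, C2 and C7. Its carbonyl oxygen O3 stands on C7, a double bond joins C5 and C6, and C2 is a stereocentre. The right side holds two molecules: the open-chain diene `[CH2:1]=[C:5](/[CH:6]=[CH:2]/C)C[Si](C)(C)C` and carbon monoxide `[C-:7]#[O+:3]`. Two bonds break, C2-C7 and C1-C7, and these are the only two bonds that hold C7 to the ring. In carbon monoxide, a triple bond joins C7 and O3, with a formal negative charge on C7 and a formal positive charge on O3. In the diene, C5-C1 rises to a double bond and makes C1 a methylene end. C2-C6 rises to a double bond, with the methyl group on C2 drawn trans to C5 across it. C6-C5 drops to a single bond, the link between the two double bonds. Electronic energies in the gas phase are used throughout; both levels are run on one set of geometries, from B3LYP-D3(BJ)/def2-SVP; a reaction energy is the difference between the separate, relaxed molecules of the two sides. This step's reaction energy reads 22.3 kcal/mol at M06-2X/def2-TZVP and 24.2 kcal/mol at ωB97M-V/def2-TZVP: the reaction energy shifts by +1.9 kcal/mol. Over 454 counted steps of this class, the shift has its median at +1.8 kcal/mol; +1.0 kcal/mol to +2.6 kcal/mol holds eight of ten; this step is among those counted and lies inside that span. As to a further step of the class, the reaction energy at ωB97M-V/def2-TZVP is estimated as the one at M06-2X/def2-TZVP plus 1.8 kcal/mol, usually to within 0.8 kcal/mol (how far the span above reaches from its median); it is the shift's spread that the margin measures: how near either level comes to the true value is another matter. Worked on this step, 22.3 kcal/mol plus 1.8 kcal/mol makes 24.1 kcal/mol; the calculation at ωB97M-V/def2-TZVP has 24.2 kcal/mol, a gap of 0.1 kcal/mol, inside the margin.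

How often such an estimate holds was counted on some computed cases of the class; for further cases it may hold less often.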